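Bonds to make and bonds to break: read them off `[BH3-:4][NH3+:7].Clc1ccccc1[CH:9]=[O:5]>>[BH2:4][NH2:7].Clc1ccccc1[CH2:9][OH:5]`, and you have H7-O5 and H4-C9 to make, H7-N7 and B4-H4 to break. As drawn, from left to right, this step is a transfer of two hydrogens from an amine borane to a carbonyl group.

Now take each molecule in turn. What stands on the left? It is ammonia borane, one boron and one nitrogen joined by B4-N7, with a formal minus charge on B4 and a formal plus charge on N7. B4 carries three hydrogens, and H4 is one of them. N7 also carries three hydrogens, and H7 is one of them. So the two hydrogens you need sit on neighbouring atoms, one on boron and one on nitrogen.

And the other molecule? It is an aldehyde on a benzene ring. C9 carries one hydrogen, the ring and a double bond to O5, and O5 carries nothing beyond that double bond. The ring carbon next to the one bearing C9 carries a chlorine atom. Neither the chlorine nor the six-membered ring has a bond that changes in this step.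

Which hydrogen goes where? H4 passes from boron to the carbon of the carbonyl group, and H7 passes from nitrogen to its oxygen. C9-O5 drops to a single bond. In the new alcohol, C9 bears two hydrogens, the ring and O5, and O5 bears the former H7. What is left of the amine borane has two hydrogens on B4 and two on N7, and neither atom shows a formal charge. B4-N7 is drawn as a single line on both sides of the arrow.

Electronic energies in the gas phase, barriers from the complex of the two partners; both levels on geometries from B3LYP-D3(BJ)/def2-SVP. The two molecules first bind to a complex that lies 12.3 kcal/mol below them at B3LYP-D3(BJ)/def2-SVP; the saddle point lies above that complex and 0.9 kcal/mol below the separated molecules: hence the barriers here count from the complex. Keep basis-set superposition in mind: with a double-zeta basis, partners that sit close use each other's basis functions, so the complex and the saddle point both come out a few kcal/mol too low relative to the separated molecules. From B3LYP-D3(BJ)/def2-SVP to B3LYP-D3(BJ)/def2-TZVP this step's barrier goes from 11.4 kcal/mol to 12.2 kcal/mol: by +0.8 kcal/mol. Over 155 steps of the class, computed alike, that change has a median of +1.4 kcal/mol; its middle eight tenths run from +0.7 kcal/mol to +1.9 kcal/mol: this step lies inside that span. Add the class's median to a barrier at B3LYP-D3(BJ)/def2-SVP: in eight of ten or more of these steps the sum lay within 0.7 kcal/mol of the barrier at B3LYP-D3(BJ)/def2-TZVP; on a next step of the class allow for as much. For this step too the sum came within the allowance: 12.8 kcal/mol, 0.6 kcal/mol from its barrier at B3LYP-D3(BJ)/def2-TZVP; without the median added the miss is 0.8 kcal/mol; this step is itself among the 155 steps counted.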